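Step to work through: `C[C:9]1=[C:1](Br)[C@@H:4]2[O:5][C:2](=O)[C@@:6]1(C(F)(F)F)[CH:3]=[CH:7]2>>O=[C:2]=[O:5].C[c:9]1[c:6](C(F)(F)F)[cH:3][cH:7][cH:4][c:1]1Br`. Bonds to break: C6-C2 and C4-O5, and the drawing makes no bond between atoms that were apart. As drawn, from left to right, this step is a retro-Diels-Alder loss of carbon dioxide from the bicyclic adduct of a 2-pyrone and an alkyne.

The left side is one molecule, `C[C:9]1=[C:1](Br)[C@H:4]2[CH:7]=[CH:3][C@:6]1(C(F)(F)F)[C:2](=O)[O:5]2`. Its two bridgehead carbons are C4 and C6, and three two-atom bridges join them: C9-C1, C3-C7 and O5-C2. Any two bridges and the bridgeheads make a six-membered ring. C9-C1 and C3-C7 are drawn as double bonds. The third bridge is a ring ester: C2 carries a carbonyl oxygen and has a single bond to O5.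

At the reacting atoms, C4 carries a hydrogen and is bonded to C1 and C7, while C6 carries the trifluoromethyl group and is bonded to C9 and C3. One atom along, C1 bears the bromine, C9 bears the methyl group, and C3 and C7 each bear a hydrogen.

The right side has two molecules. The small one, `O=[C:2]=[O:5]`, holds C2, O5 and the carbonyl oxygen, and O5-C2 rises to a double bond in it. The other, `C[c:9]1[c:1](Br)[cH:4][cH:7][cH:3][c:6]1C(F)(F)F`, is a benzene ring built from the two bridgeheads and the two carbon bridges, with the methyl-bearing C9 between C6 and C1. C6-C3, C6-C9, C7-C4 and C4-C1 are drawn single on the left and gain double-bond character in this ring. C3-C7 and C9-C1, double on the left, are ring bonds of the benzene ring on the right.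

The two levels differ in how the energy is computed, not in the structures: the geometries are those of B3LYP-D3(BJ)/def2-SVP; electronic energies in the gas phase are used throughout; reaction energies are differences between the separate, relaxed molecules of the two sides. At B3LYP-D3(BJ)/def2-SVP this step's reaction energy is -47.4 kcal/mol; at B3LYP-D3(BJ)/def2-TZVP it is -54.3 kcal/mol; the shift is -6.9 kcal/mol. Among the 367 steps counted for this class, the median shift is -5.2 kcal/mol, with eight of ten between -6.1 kcal/mol and -4.8 kcal/mol; this step, one of those counted, lies under that span. Given a further step of the class, its reaction energy at B3LYP-D3(BJ)/def2-SVP less 5.2 kcal/mol stands for the one at B3LYP-D3(BJ)/def2-TZVP, give or take 0.9 kcal/mol, that span's farthest reach from its median; such a margin covers the move from one level to the other and says nothing of the error left at the second. On this step: -47.4 kcal/mol less 5.2 kcal/mol gives -52.6 kcal/mol; at B3LYP-D3(BJ)/def2-TZVP the calculation gives -54.3 kcal/mol; the difference, 1.7 kcal/mol, is outside the margin. B3LYP-D3(BJ)/def2-TZVP puts this step's reaction energy too low: on the same geometries ωB97M-V/def2-TZVP gives -44.6 kcal/mol.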